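Look at this step as drawn: `CC[C:4](CC)=[C:8]=O.FC(F)(F)[C:1]#[CH:5]>>CC[C:4]1(CC)[C:8](=O)[C:1](C(F)(F)F)=[CH:5]1`. What sits on the reacting atoms? C4 carries two ethyl groups and is double-bonded to C8, and C8 is the carbon that carries the oxygen. On the other partner, C1 carries the trifluoromethyl group and C5 carries a hydrogen. As drawn, from left to right, this step is a [2+2] cycloaddition of a ketene with an alkyne to a cyclobutenone. Two new bonds form, C4-C5 and C8-C1. C4-C8 drops to a single bond. C1-C5 is drawn triple in the alkyne and double in the ring.

Now, how high is the climb to the saddle point? From which point do you count it? And what happens to the number when you change the level or the medium?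

Start with the convention: energies are given in electronic energy at ωB97M-V/def2-TZVP//B3LYP-D3(BJ)/def2-SVP in the gas phase and a barrier is counted from the separated molecules, unless something else is named. The calculation gives a barrier of 32.0 kcal/mol above the separated molecules, in electronic energy at ωB97M-V/def2-TZVP//B3LYP-D3(BJ)/def2-SVP in the gas phase for this saddle point. Now move the zero. The two partners also form a complex at the reactant end of the path, and that minimum is a starting point of its own. The same saddle point stands at a barrier of 34.6 kcal/mol above the complex of the two partners, in electronic energy at ωB97M-V/def2-TZVP//B3LYP-D3(BJ)/def2-SVP in the gas phase. Both numbers are correct descriptions of one saddle point. How far apart do the two zeros lie at the level of the geometry? Counted from the complex of the two partners the barrier in electronic energy at B3LYP-D3(BJ)/def2-SVP in the gas phase is 4.4 kcal/mol higher than counted from the separated molecules. One caution: in a basis of this size each partner borrows the other's basis functions once the two are close, which lowers the complex and the transition state by a few kcal/mol against the separated molecules (basis-set superposition).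

Now hold the structures still and change only the method. What does each level give? In the calculation, with the saddle point and the minima on both sides kept as optimised at B3LYP-D3(BJ)/def2-SVP, the barrier in electronic energy above the separated molecules in the gas phase comes to 23.3 kcal/mol at B3LYP-D3(BJ)/def2-SVP, 21.8 kcal/mol at B3LYP-D3(BJ)/6-31G(d), 30.9 kcal/mol at M06-2X/6-311+G(d,p), 21.4 kcal/mol at PBE0-D3(BJ)/def2-SVP and 32.0 kcal/mol at ωB97M-V/def2-TZVP. Take the shifts one at a time, each against the level of the geometry. Going from B3LYP-D3(BJ)/def2-SVP to B3LYP-D3(BJ)/6-31G(d)//B3LYP-D3(BJ)/def2-SVP, in electronic energy in the gas phase, lowers the barrier, counted from the separated molecules, by 1.5 kcal/mol. Next, going from B3LYP-D3(BJ)/def2-SVP to PBE0-D3(BJ)/def2-SVP//B3LYP-D3(BJ)/def2-SVP, in electronic energy in the gas phase, lowers the barrier, counted from the separated molecules, by 1.9 kcal/mol. And then, going from B3LYP-D3(BJ)/def2-SVP to M06-2X/6-311+G(d,p)//B3LYP-D3(BJ)/def2-SVP, in electronic energy in the gas phase, raises the barrier, counted from the separated molecules, by 7.6 kcal/mol.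

Last comes the medium. What does a continuum around the molecules do to the barrier? You have four settings here, two models in each of two media. With the opening model, going from the gas phase to a conductor-like polarizable continuum model of acetonitrile at B3LYP-D3(BJ)/def2-SVP, in electronic energy, lowers the barrier, counted from the separated molecules, by 1.9 kcal/mol. Staying in that medium, going from the gas phase to the SMD (solvation model based on density) continuum model of acetonitrile at B3LYP-D3(BJ)/def2-SVP, in electronic energy, lowers the barrier, counted from the separated molecules, by 2.0 kcal/mol. Now turn to the other medium: going from the gas phase to a conductor-like polarizable continuum model of toluene at B3LYP-D3(BJ)/def2-SVP, in electronic energy, moves the barrier, counted from the separated molecules, by 0.9 kcal/mol: the two values count as about the same. And with its second model, going from the gas phase to the SMD (solvation model based on density) continuum model of toluene at B3LYP-D3(BJ)/def2-SVP, in electronic energy, moves the barrier, counted from the separated molecules, by 0.6 kcal/mol: the two values count as about the same.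

Where does the step lead? The step has a reaction energy of -45.2 kcal/mol between the minima at the two ends of the path, in electronic energy at ωB97M-V/def2-TZVP//B3LYP-D3(BJ)/def2-SVP in the gas phase. The same step shows a reaction energy of -45.2 kcal/mol between the minima at the two ends of the path, in electronic energy at B3LYP-D3(BJ)/def2-SVP in the gas phase.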